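`C[C:7]1=[CH:1][C@@:8]2(C3OCCO3)[N:9]=[N:11][C@@H:5]1[N:3]=[N:10]2`

A: C8 carries the dioxolane ring, C5 carries a hydrogen, and C7, bonded to C5, carries the methyl group. The reaction as drawn is `C[C:7]1=[CH:1][C@@:8]2(C3OCCO3)[N:9]=[N:11][C@@H:5]1[N:3]=[N:10]2>>C[c:7]1[cH:5][n:11][n:9][c:8](C2OCCO2)[cH:1]1.[N:10]#[N:3]`.

B: What holds the bicycle together?

A: C5 and C8 are the bridgeheads, and three bridges of two atoms each link them: C7 and C1, N9 and N11, N3 and N10. C5-N3 breaks and N10-C8 breaks, and N3 and N10 leave as dinitrogen. The organic product keeps a six-membered ring bearing the methyl group and the dioxolane ring.

A: The step drawn here, read from left to right, is a retro-Diels-Alder loss of dinitrogen from the bicyclic adduct of an azine and an alkyne.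

B: How high is the saddle point above the reactant? And what becomes of that number when the kind of energy, the level or the medium is changed?

A: The level is ωB97M-V/def2-TZVP//B3LYP-D3(BJ)/def2-SVP in the gas phase, the energies are given in electronic energy and a barrier is counted from the reactant at its lowest located minimum, unless something else is named. The calculation finds a barrier that comes to 2.5 kcal/mol above the reactant at its lowest located minimum, in electronic energy at ωB97M-V/def2-TZVP//B3LYP-D3(BJ)/def2-SVP in the gas phase.

B: Now add the zero-point energy.

A: The step then has a barrier that comes to 1.7 kcal/mol above the reactant at its lowest located minimum, in electronic energy with zero-point energy at ωB97M-V/def2-TZVP//B3LYP-D3(BJ)/def2-SVP in the gas phase.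

B: And the enthalpy?

A: Here the step shows a barrier that comes to 1.7 kcal/mol above the reactant at its lowest located minimum, in enthalpy at ωB97M-V/def2-TZVP//B3LYP-D3(BJ)/def2-SVP in the gas phase.

B: What exactly do you mean by the free energy of activation?

A: It is the reversible work, at constant temperature and pressure, that carries the reactant to the transition state.

B: What value does it take for this step?

A: The computed step has a barrier that comes to 1.6 kcal/mol above the reactant at its lowest located minimum, in free energy (harmonic, 1 atm) at ωB97M-V/def2-TZVP//B3LYP-D3(BJ)/def2-SVP in the gas phase.

B: What about the treatment of the low modes?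

A: With that treatment, the step has a barrier that comes to 1.6 kcal/mol above the reactant at its lowest located minimum, in free energy (low modes after Grimme, 1 atm) at ωB97M-V/def2-TZVP//B3LYP-D3(BJ)/def2-SVP in the gas phase.

B: And the standard state?

A: The other standard state gives a barrier that comes to 1.6 kcal/mol above the reactant at its lowest located minimum, in free energy (harmonic, 1 M) at ωB97M-V/def2-TZVP//B3LYP-D3(BJ)/def2-SVP in the gas phase.

B: Keep the geometries and vary the functional and basis set. What comes out?

A: Side by side, the barrier in electronic energy above the reactant at its lowest located minimum in the gas phase, always with the saddle point and the minima on both sides as optimised at B3LYP-D3(BJ)/def2-SVP, comes to 1.5 kcal/mol at B3LYP-D3(BJ)/def2-SVP, 2.9 kcal/mol at PBE0-D3(BJ)/def2-SVP, 2.7 kcal/mol at ωB97X-D/6-311+G(d,p), 3.1 kcal/mol at ωB97X-D/def2-SVP and 2.5 kcal/mol at ωB97M-V/def2-TZVP.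

B: How does one of them compare with the level of the geometries?

A: Take the first of them. Going from B3LYP-D3(BJ)/def2-SVP to PBE0-D3(BJ)/def2-SVP//B3LYP-D3(BJ)/def2-SVP, in electronic energy in the gas phase, raises the barrier, counted from the reactant at its lowest located minimum, by 1.4 kcal/mol.

B: What do the solvent models do to the barrier?

A: Take one model for each solvent. At B3LYP-D3(BJ)/def2-SVP, in electronic energy, the SMD (solvation model based on density) continuum model of acetonitrile in place of the gas phase moves the barrier, counted from the reactant at its lowest located minimum, by 0.4 kcal/mol: the two values count as about the same. Then, at B3LYP-D3(BJ)/def2-SVP, in electronic energy, the SMD (solvation model based on density) continuum model of toluene in place of the gas phase moves the barrier, counted from the reactant at its lowest located minimum, by 0.2 kcal/mol: the two values count as about the same.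

B: Where does the step lead?

A: The step has a -63.0 kcal/mol reaction energy between the minima at the two ends of the path, in electronic energy at ωB97M-V/def2-TZVP//B3LYP-D3(BJ)/def2-SVP in the gas phase. The path shows a -62.6 kcal/mol reaction energy between the minima at the two ends of the path, in electronic energy at B3LYP-D3(BJ)/def2-SVP in the gas phase.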